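The forecaster thought at once of a hydrogen hopping between two neighbours in a ring. Look at the structures yourself. The starting molecule is `OCc1n[nH][cH:9][n:1]1`, a five-membered ring with a hydroxymethyl group on one of its carbons, and the product is `OCc1n[nH][c-:9][nH+:1]1`. What has to happen? C9-H9 breaks, and N1-H9 forms. C9 and N1 are bonded to each other in the ring, and there is no second molecule to carry the hydrogen across.

How did the reasoning go from there? The forecaster reasoned that the hydrogen would have to bridge the two bonded ring atoms in a three-centred arrangement. It reasoned that such a shift should be costly, since the bond from carbon to hydrogen was thought to be strong. The tight angle at the bridging hydrogen was expected to give poor overlap with both centres at once. The forecaster argued that the ring nitrogens next to C9 should steady the lone pair emerging on carbon, and that this should keep the barrier from climbing further still. The hydroxymethyl group was expected to matter hardly at all, since the forecaster judged it to be remote and not conjugated with the reacting atoms.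

And the geometry? The forecaster pictured the hydrogen almost symmetrically between C9 and N1, with both partial bonds stretched. It reasoned that the contact to carbon should be the slightly shorter of the two. With the hydrogen about midway, the forecaster concluded that the transition state should be central.

Now you can turn to the calculation, starting with the geometry. The hydrogen starts out with C9-H9 at 1.09 Å at the reactant end of the path. At the saddle point the optimised structure has C9-H9 at 1.30 Å at the transition state. The forecast of 1.32 Å for C9-H9 came out 0.02 Å too long, which counts as a hit. What about the other side of the bridge? There you find N1-H9 at 1.25 Å. For this contact, the forecast of 1.36 Å for N1-H9 came out 0.11 Å too long, which counts as a hit. Once the shift is complete, the hydrogen rests with N1-H9 at 1.01 Å at the product end of the path.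

Is this really a moving hydrogen at the saddle point? The vibrational analysis shows a single imaginary frequency of 1680i cm-1. Within that mode, N1-H9 makes up 62% of the stretching of the two forming and breaking bonds in the imaginary mode, and C9-H9 makes up 38% of the stretching of the two forming and breaking bonds in the imaginary mode.

How far have the bonds come? A word on conventions before you read anything: charges are IAO charges and bond orders are Wiberg bond orders in the IAO basis, at B3LYP-D3(BJ)/def2-SVP. The saddle point carries a bond order of 0.46 for C9-H9 at the transition state and a bond order of 0.41 for N1-H9. Expressed as progress, C9-H9 has made 51% of its change in bond order, and N1-H9 has made 46% of its change in bond order. On average the two forming and breaking bonds stand at 48% of their change in bond order. Along the path the bonds change in one stage. On the position of the saddle point, the blind forecast that the transition state would be central holds: the transition state is central.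

What does the hydrogen carry with it? The population analysis starts with a charge of 0.16 e on H9 at the reactant end of the path and arrives at a charge of 0.30 e on H9 at the transition state. Carbon begins with a charge of 0.05 e on C9 at the reactant end of the path, and at the saddle point it has a charge of -0.15 e on C9 at the transition state.

That leaves the energies, and you need one more convention: unless something else is named, an energy here is an electronic energy at ωB97M-V/def2-TZVP on geometries from B3LYP-D3(BJ)/def2-SVP in the gas phase, and a barrier is counted from the minimum at the reactant end of the path. From one end of the path to the other, the computed result is a 24.9 kcal/mol reaction energy in electronic energy between the minima at the two ends of the path at ωB97M-V/def2-TZVP//B3LYP-D3(BJ)/def2-SVP in the gas phase. How high is the climb? The calculation finds a barrier in electronic energy above the minimum at the reactant end of the path at ωB97M-V/def2-TZVP//B3LYP-D3(BJ)/def2-SVP in the gas phase that comes to 73.6 kcal/mol. The blind forecast of 67.0 kcal/mol for the barrier in electronic energy above the minimum at the reactant end of the path at ωB97M-V/def2-TZVP//B3LYP-D3(BJ)/def2-SVP in the gas phase came out 6.6 kcal/mol too low.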